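Question: for the ring closure between `CC(C)=C=O` and `C1=COCC1`, what does the computed barrier come to when the level of theory is changed while the geometries stay as they are?

Start with the structures as drawn, `C[C:3](C)=[C:4]=O.C1C[CH:1]=[CH:5]O1>>C[C:3]1(C)[C:4](=O)[C@@H:1]2CCO[C@H:5]12`. In `C[C:3](C)=[C:4]=O`, C3 carries two methyl groups and is joined by a double bond to C4, which in turn is doubly bonded to an oxygen atom. In `C1C[CH:1]=[CH:5]O1`, C1 and C5 share the double bond of a five-membered ring; C5 sits next to the ring oxygen, and C1 next to a methylene group. The product `C[C:3]1(C)[C:4](=O)[C@@H:1]2CCO[C@H:5]12` holds a four-membered ring made of C3, C4, C1 and C5, fused to the five-membered ether ring. To get there, C3-C5 forms and C4-C1 forms. C3-C4 drops to a single bond, and C1-C5 drops to a single bond. The carbonyl group on C4 is still there in the product, and so are the two methyl groups on C3.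

The saddle point and the minima on both sides were optimised at B3LYP-D3(BJ)/def2-SVP; each of the other levels is a single point on those structures. How high is the barrier, and by how much does it differ when another level is named? How far does a different basis set shift it, and how far a different level altogether?

A convention comes before any energy: the level is B3LYP-D3(BJ)/def2-SVP in the gas phase and the energies are given in electronic energy, unless something else is named; a barrier is counted from the separated molecules.

The shifts are taken next, beginning with the level that shares its functional with the optimisation. There, set against B3LYP-D3(BJ)/def2-SVP, B3LYP-D3(BJ)/6-31G(d)//B3LYP-D3(BJ)/def2-SVP moves the barrier, counted from the separated molecules, by 1.0 kcal/mol, which counts as about the same, both in electronic energy in the gas phase. For the remaining level, set against B3LYP-D3(BJ)/def2-SVP, PBE0-D3(BJ)/def2-TZVP//B3LYP-D3(BJ)/def2-SVP moves the barrier, counted from the separated molecules, by 0.1 kcal/mol, which counts as about the same, both in electronic energy in the gas phase.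

Now the heights themselves, in the same order of levels: the barrier in electronic energy above the separated molecules in the gas phase, always with the saddle point and the minima on both sides as optimised at B3LYP-D3(BJ)/def2-SVP, comes to 8.5 kcal/mol at B3LYP-D3(BJ)/def2-SVP, 7.5 kcal/mol at B3LYP-D3(BJ)/6-31G(d) and 8.6 kcal/mol at PBE0-D3(BJ)/def2-TZVP.

What remains is the energy of the closed ring against the two starting molecules. At the geometry's own level the cycloadduct comes with a -29.4 kcal/mol reaction energy in electronic energy between the separate, relaxed molecules of the two sides at B3LYP-D3(BJ)/def2-SVP in the gas phase. The second level yields a -29.9 kcal/mol reaction energy in electronic energy between the separate, relaxed molecules of the two sides at B3LYP-D3(BJ)/6-31G(d)//B3LYP-D3(BJ)/def2-SVP in the gas phase. The third level has a -31.5 kcal/mol reaction energy in electronic energy between the separate, relaxed molecules of the two sides at PBE0-D3(BJ)/def2-TZVP//B3LYP-D3(BJ)/def2-SVP in the gas phase.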